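Here is the step as drawn, and your first task is to read off which groups sit on the reacting atoms: `O=[C:7]1[CH2:8][C:9](C2CC2)(C2CC2)[CH2:1]1>>O=[C:7]=[CH2:8].C1CC1[C:9](C1CC1)=[CH2:1]`. As drawn, from left to right, this step is a [2+2] cycloreversion of a cyclobutanone to a ketene and an alkene. What sits on those atoms, then? C9 carries two cyclopropyl groups and no hydrogen, C8 and C1 are methylene carbons with two hydrogens each, and C7 is the carbonyl carbon, double-bonded to the oxygen. What is the reactant? `O=[C:7]1[CH2:8][C:9](C2CC2)(C2CC2)[CH2:1]1` is a cyclobutanone with a four-membered ring of carbon atoms: C7 is bonded to C8 and C1, and these two are both bonded to C9. Which bonds break? C8-C9 breaks, and C1-C7 breaks. What becomes of the other two bonds of the ring? C8-C7 rises to a double bond, and C9-C1 rises to a double bond. And the products? C7 and C8 with the oxygen make the ketene `[CH2:8]=[C:7]=O`, in which C7 bears two double bonds. C9 and C1 make the alkene `[CH2:1]=[C:9](C1CC1)C1CC1`, with C1 as its methylene end. Every structure stays as optimised in the gas phase; a solvent model changes the energy alone; each barrier stands above the reactant at its lowest located minimum; all barriers rest on electronic energies from B3LYP-D3(BJ)/def2-SVP. For this step the calculation gives a barrier of 34.3 kcal/mol in a conductor-like polarizable continuum model of acetonitrile and of 35.4 kcal/mol in the SMD (solvation model based on density) continuum model of acetonitrile, a shift of +1.1 kcal/mol with the change of model. Taking the 53 counted steps of the class together, the shifts centre on a median of +1.1 kcal/mol, with eight of ten inside +0.8 kcal/mol to +1.4 kcal/mol; this step is one of the counted; it lies within that span. As for a further step of this class, to get the barrier in the SMD model of acetonitrile, add 1.1 kcal/mol to the one in the conductor-like model of acetonitrile, the margin being 0.3 kcal/mol, the farthest that the span runs from its median; the margin is on the shift alone, not on how true either model is. Put to this step, the rule gives 34.3 kcal/mol plus 1.1 kcal/mol, or 35.4 kcal/mol: to the tenth the barrier computed in the SMD model of acetonitrile; without the 1.1 kcal/mol of the rule the gap is 1.1 kcal/mol.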